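Which molecules stand on the two sides of `CC(=O)OC[C:1]1=[CH:3][C@H:2](C)[N:4]=[N:5][CH2:9]1>>CC(=O)OC[C:1](/[CH:3]=[CH:2]\C)=[CH2:9].[N:4]#[N:5]`, and which bonds between the labelled atoms are new or gone? On the reactant side, C2 carries a methyl group and one hydrogen, C9 is a methylene carbon, and C1, the ring neighbour of C9, carries an acetoxymethyl group. As drawn, from left to right, this step is a retro-Diels-Alder loss of dinitrogen from a 3,6-dihydropyridazine to a diene. The reactant `CC(=O)OC[C:1]1=[CH:3][C@H:2](C)[N:4]=[N:5][CH2:9]1` is a six-membered ring with two adjacent nitrogen atoms. N4 is bonded to C2, N5 is bonded to C9, and the two nitrogens share a double bond. C3, with one hydrogen, links C2 to C1 and shares the ring's carbon-carbon double bond with C1; C2 is the drawn stereocentre. The product side holds two separate molecules: the open-chain diene `[CH2:9]=[C:1](/[CH:3]=[CH:2]\C)COC(C)=O` and dinitrogen `[N:4]#[N:5]`. C2-N4 and C9-N5 break. No bond forms between atoms that are unbonded in the reactant. C1-C3 drops to a single bond, and C2-C3 and C1-C9 each rise to a double bond. N4-N5 rises to a triple bond. The C2-C3 double bond is drawn with C1 and the methyl group cis, and the stereocentre at C2 is gone. One set of geometries, optimised at B3LYP-D3(BJ)/def2-SVP, serves both levels; the energies are electronic, in the gas phase; reaction energies are differences between the separate, relaxed molecules of the two sides. This step's reaction energy is -31.7 kcal/mol at B3LYP/def2-SVP and -28.4 kcal/mol at B3LYP-D3(BJ)/def2-SVP: a shift of +3.3 kcal/mol. In this class, with 345 steps counted, shifts run from +3.3 kcal/mol to +5.6 kcal/mol in eight cases of ten, with a median of +3.9 kcal/mol; among those counted, this step lies at the lower end of that span. Given a further step of the class, add 3.9 kcal/mol to its reaction energy at B3LYP/def2-SVP to estimate the one at B3LYP-D3(BJ)/def2-SVP, give or take 1.7 kcal/mol, that span's farthest reach from its median; that margin is on the change of level alone. Applied to this step, the rule turns -31.7 kcal/mol into -27.8 kcal/mol (plus 3.9 kcal/mol); at B3LYP-D3(BJ)/def2-SVP the calculation gives -28.4 kcal/mol, 0.6 kcal/mol away, inside the margin.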